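Two bonds change in `[C@@H]12[C@@H](COc3ccccc3)[C@@H]1C[N:3](C2)Cc1cn2c(cccc2)n1.C[CH2:1][Br:4]>>C[CH2:1][N@+:3]1(Cc2cn3ccccc3n2)C[C@@H]2[C@@H](COc3ccccc3)[C@@H]2C1.[Br-:4]`: N3-C1 forms and C1-Br4 breaks. The drawing shows a halide displacement at carbon by a tertiary amine. In the substrate a five-membered ring is fused to a three-membered ring. N3 is bonded to three carbons in the substrate: two ring methylene groups and the methylene that carries the fused bicyclic ring system. C1 is the methylene carbon of the bromoethane. In the product N3 has four carbon neighbours, C1 among them, and bears a formal positive charge, while Br4 stands alone as bromide.

How high is the saddle point between these two sides? And what does that height depend on, when one saddle point can be quoted as several numbers, all correct?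

For the first number, numbers mean gas-phase electronic energy, counted from the separate molecules, unless said otherwise. Behind both geometries and energies stands the neural network potential OrbMol v2. Read that way, this step carries a 21.6 kcal/mol barrier above the separated molecules, in electronic energy. The barrier rests on a single starting conformer.

The next kind of energy is free energy, which here treats the low modes after Grimme. That treatment counts each vibration as something between an oscillator and a free rotor, closer to the rotor the softer the vibration. The free-energy figure for the step is a 35.0 kcal/mol barrier above the separate molecules, in free energy (Grimme's treatment of low modes, 298 K, 1 atm). Free energy in place of electronic energy lifts the barrier counted from the separate molecules by 13.4 kcal/mol.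

Now the zero of the count: are the two molecules taken apart, or taken as one unit? Taken as one unit, the substrate and the bromoethane give a 25.5 kcal/mol barrier above the complex of the two partners, in electronic energy. From the complex of both partners the electronic barrier is 3.9 kcal/mol higher than from the isolated molecules. The free-energy figure on this count is a 27.5 kcal/mol barrier above the complex of both partners, in free energy. The potential approximates ωB97M-V in def2-TZVPD.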